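In `[CH:6]#[N+:8][O-:5].COC[C:1](C(F)F)=[O:9]>>COC[C@@:1]1(C(F)F)[O:5][N:8]=[CH:6][O:9]1`, C6-O9 and O5-C1 are the two bonds to be made, and no bond is broken outright.

The step drawn here, read from left to right, is a 1,3-dipolar cycloaddition of a nitrile oxide to a carbonyl group.

One molecule, `[CH:6]#[N+:8][O-:5]`, is the parent nitrile oxide, a chain of three atoms: C6, N8 and O5. C6 bears one hydrogen and is triple-bonded to N8. N8 carries the formal plus charge, and O5, single-bonded to N8, carries the formal minus charge. Nothing else sits on this chain.

The other molecule, `COC[C:1](C(F)F)=[O:9]`, is a ketone. Its carbonyl carbon C1 is double-bonded to O9 and carries two carbon groups. One is a methoxymethyl group, a methylene joined through an ether oxygen to a methyl. The other is a difluoromethyl group, one carbon bearing one hydrogen and two fluorines. O9 bears nothing else.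

The two ends of the chain pair with the two ends of the carbonyl group: C6 bonds to O9, and O5 bonds to C1. N8 stays between C6 and O5, so a ring closes through it. O9-C1 drops to a single bond, and C6-N8 changes from a triple bond to a double bond. N8-O5 is drawn as a single bond on both sides of the arrow.

The product, `COC[C@@:1]1(C(F)F)[O:5][N:8]=[CH:6][O:9]1`, holds a new five-membered ring of C1, O5, N8, C6 and O9, and no formal charge remains. C1 now bears O5, O9, the methoxymethyl group and the difluoromethyl group, four different groups, and it is drawn with one definite configuration. C6 bears its hydrogen, O9 and a double bond to N8.

Both barriers count from the separated molecules, at B3LYP-D3(BJ)/def2-SVP, with geometries and harmonic frequencies of that level, as ideal gases at 298.15 K and 1 atm each; in this class two molecules meet at the saddle point.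

Added here are the changes in zero-point energy and thermal enthalpy and the entropy term, which is minus the temperature times the change in entropy.

10.3 kcal/mol in electronic energy, 23.8 kcal/mol in free energy: a correction of +13.5 kcal/mol.

The entropy term alone comes to +13.0 kcal/mol: at the saddle point two molecules move as one unit, and free motion has turned into vibration.

47 reactions of the class are counted: their median correction is +13.7 kcal/mol, and four of five run from +12.7 kcal/mol to +14.8 kcal/mol; here it lies inside that range.

A margin of 1.1 kcal/mol around the electronic barrier plus 13.7 kcal/mol took in at least four in five of these reactions: keep it for a further reaction.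

For this reaction the sum is 24.0 kcal/mol, the computed barrier 23.8 kcal/mol: a gap of 0.2 kcal/mol, inside the margin.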